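The structures as drawn carry every group beyond hydrogen on one of the two molecules: `[CH:7]#[N+:6][CH2-:4].C[N:1](C)/[CH:3]=[CH:2]/C=O>>C[N:1](C)[C@H:3]1[CH:7]=[N:6][CH2:4][C@@H:2]1C=O`. As drawn, from left to right, this step is a 1,3-dipolar cycloaddition of a nitrile ylide to an alkene.

The ylide `[CH:7]#[N+:6][CH2-:4]` is a chain of three heavy atoms, C7, N6 and C4. C7 is a methine carbon joined to N6 by a triple bond, N6 carries the formal positive charge, and C4 is a methylene end with the formal negative charge. Neither end of this chain bears a substituent: hydrogen alone sits on C7 and on C4. The alkene `C[N:1](C)/[CH:3]=[CH:2]/C=O` has two reacting carbons, C3 and C2, joined by a double bond. C3 carries one hydrogen and the dimethylamino group, attached through N1. C2 carries one hydrogen and the formyl group. N1 stands directly on a reacting atom of the alkene, and the carbonyl oxygen stands two bonds from C2.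

Two bonds form: C7-C3 joins the methine end of the ylide to the carbon with the amino group, and C4-C2 joins the methylene end to the carbon with the formyl group. C3-C2 drops to a single bond. What is new in the product `C[N:1](C)[C@H:3]1[CH:7]=[N:6][CH2:4][C@@H:2]1C=O` is a five-membered ring of C3, C7, N6, C4 and C2, which holds a carbon-nitrogen double bond where the ylide had its triple bond. C3 now bears the dimethylamino group and a hydrogen, C2 the formyl group and a hydrogen, and both are stereocentres as drawn.

On geometries from B3LYP-D3(BJ)/def2-SVP throughout: electronic energies in the gas phase, with barriers from the separated molecules. This step's barrier is 7.3 kcal/mol at M06-2X/def2-TZVP and 6.8 kcal/mol at ωB97M-V/def2-TZVP: it moves by -0.5 kcal/mol. That move has a median of -0.2 kcal/mol in its class (104 steps computed alike) and runs from -0.5 kcal/mol to +0.1 kcal/mol in eight of ten: this step lies at the lower edge of that span. Between M06-2X/def2-TZVP and ωB97M-V/def2-TZVP the class's median move is small, -0.2 kcal/mol: on a next step of this class computed alike it is the allowance that counts: 0.3 kcal/mol around the barrier at M06-2X/def2-TZVP with the median added, as in eight of ten or more of these steps. For this step too the sum came within the allowance: 7.1 kcal/mol, 0.3 kcal/mol from its barrier at ωB97M-V/def2-TZVP; taken as it is, the barrier at M06-2X/def2-TZVP misses that at ωB97M-V/def2-TZVP by 0.5 kcal/mol; this step is one of the 104 steps counted.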